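Student: starting from `CC(C)=CN=C=O`, which ring closures are open to this molecule, and how high is the barrier of each?

Start with what the drawing shows. In `C[C:8](C)=[CH:9][N:1]=[C:3]=O` the carbon C8 carries two methyl groups and is doubly bonded to C9. C9 bears one hydrogen and is singly bonded to the nitrogen N1. N1 is doubly bonded to C3, and C3 is doubly bonded to an oxygen. The four atoms C8, C9, N1 and C3 make one unbroken chain, with C8 and C3 as its ends.

The chain can close in two ways. Path 2, written `C[C:8](C)=[CH:9][N:1]=[C:3]=O>>C[C:8]1(C)[C:3](=O)[N:1]=[CH:9]1`, joins the ends: the new bond is C8-C3. Along with it C8-C9 drops to a single bond, C9-N1 rises to a double bond, and N1-C3 drops to a single bond. The product `CC1(C)C=NC1=O` is a ring of four atoms that contains a carbon-nitrogen double bond and a carbonyl group. Path 1, written `C[C:8](C)=[CH:9][N:1]=[C:3]=O>>C[C:8]1(C)[N:1]2[C:3](=O)[CH:9]21`, makes two new bonds, C9-C3 and C8-N1. Here C8-C9 drops to a single bond and N1-C3 drops to a single bond as well. The product `C[C:8]1(C)[CH:9]2[C:3](=O)[N:1]21` has two rings of three atoms each, and these share the edge between C9 and N1.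

What would one expect from the structures alone? A forecaster reasoned that path 2 is the end-to-end closure of a conjugated chain, which should need only one new sigma bond. It thought the price would lie in bending the isocyanate unit and twisting the alkene, and it expected the two methyl groups to help the closure slightly. For path 1 the forecaster argued that the two double bonds would have to be brought onto each other in a geometry that conjugation should not prepare. It pictured the two fused small rings as a very costly skeleton, and it expected that cost to show in the barrier. The forecaster expected that path 2 would have the lower barrier by a wide margin.

A word on convention: energies are given in electronic energy at ωB97M-V/def2-TZVP//B3LYP-D3(BJ)/def2-SVP in the gas phase, unless something else is named, and a barrier is counted from the minimum at the reactant end of the path. On the ranking of the two barriers, the blind forecast that path 2 would have the lower barrier holds: the barrier in electronic energy above the minimum at the reactant end of the path at ωB97M-V/def2-TZVP//B3LYP-D3(BJ)/def2-SVP in the gas phase on path 1, 65.7 kcal/mol, is higher than that on path 2, 47.4 kcal/mol. The blind forecast of 25.0 kcal/mol for the gap by which path 2 would lie below the other, both barriers taken in electronic energy above the minimum at the reactant end of the path at ωB97M-V/def2-TZVP//B3LYP-D3(BJ)/def2-SVP in the gas phase, came out 6.7 kcal/mol too large.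

Now follow each path to its saddle point. In path 2 the reacting atoms form a ring of four atoms there, and the optimised structure has C8-C3 at 2.01 Å at the transition state of path 2. For path 1 the calculation finds 1.53 Å for C9-C3 and 2.14 Å for C8-N1 at the transition state of path 1. To say how far these bonds have come one needs bond orders, and the bond orders are of Wiberg's kind, in the IAO basis, at B3LYP-D3(BJ)/def2-SVP. By that measure, the two forming bonds have made 60% of their change in bond order on average at the transition state of path 1, and the same analysis yields a synchronicity of 0.63 at the transition state of path 1. As for the two new bonds, at the transition state of path 1, C8-N1 is less advanced than C9-C3. Regarding the place of the saddle points along their paths, the transition state is central in both paths.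

The product sides differ too: the reaction energy in electronic energy between the minima at the two ends of the path at ωB97M-V/def2-TZVP//B3LYP-D3(BJ)/def2-SVP in the gas phase on path 1, 43.2 kcal/mol, is higher than that on path 2, 19.4 kcal/mol.

That leaves the verdict from the common starting minimum. Among the closures examined, path 2 is favoured over path 1, of the paths computed, and the barrier in electronic energy above the minimum at the reactant end of the path at ωB97M-V/def2-TZVP//B3LYP-D3(BJ)/def2-SVP in the gas phase of path 2 lies 18.3 kcal/mol below that of path 1.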